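`C/[N:2]=[N+:9](\C)[N-:3]C(=O)C(F)(F)F.C/[CH:7]=[CH:6]/CC#N`

Methyl groups sit on N2 and N9 and a trifluoroacetyl group sits on N3 in the left-hand molecule of `C/[N:2]=[N+:9](\C)[N-:3]C(=O)C(F)(F)F.C/[CH:7]=[CH:6]/CC#N>>C[N:2]1[N:9](C)[N:3](C(=O)C(F)(F)F)[C@H:7](C)[C@H:6]1CC#N`, while in the other molecule a methyl group sits on C7 and a cyanomethyl group sits on C6. The step drawn here, read from left to right, is a 1,3-dipolar cycloaddition of an azimine to an alkene.

The azimine `C/[N:2]=[N+:9](\C)[N-:3]C(=O)C(F)(F)F` is a chain of three nitrogen atoms, neutral overall, with a formal positive charge on N9 and a formal negative charge on N3. A double bond joins N2 to N9 and a single bond joins N9 to N3, and the carbonyl carbon of the trifluoroacetyl group is attached directly to N3. The alkene `C/[CH:7]=[CH:6]/CC#N` is a neutral open-chain molecule with a trans double bond between C6 and C7. Each of these two carbons bears one hydrogen, and a methylene group links C6 to the cyano group. The product `C[C@@H:7]1[C@@H:6](CC#N)[N:2](C)[N:9](C)[N:3]1C(=O)C(F)(F)F` is a neutral, saturated ring of five atoms, three nitrogens and two carbons, in the sequence N2, N9, N3, C7, C6. Two new bonds appear on the product side: N2-C6 forms and N3-C7 forms. No bond breaks as drawn. N2-N9 drops to a single bond, and C6-C7 drops to a single bond. The formal charges on N9 and N3 are gone from the product. C6 and C7 are stereocentres in the ring, each with one hydrogen and each drawn with a defined configuration.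

Only the level of the energy changes: the geometries are those of B3LYP-D3(BJ)/def2-SVP; by reaction energy is meant the difference between the separate, relaxed molecules of the two sides; electronic energies in the gas phase are used throughout. From B3LYP-D3(BJ)/def2-SVP to B3LYP-D3(BJ)/def2-TZVP this step's reaction energy goes from -45.8 kcal/mol to -34.0 kcal/mol: the reaction energy shifts by +11.8 kcal/mol. In this class, with 232 steps counted, the shift has its median at +10.0 kcal/mol; +8.5 kcal/mol to +11.5 kcal/mol holds eight of ten; this step, one of those counted, lies over that span. Given a further step of the class, the reaction energy at B3LYP-D3(BJ)/def2-TZVP is estimated as the one at B3LYP-D3(BJ)/def2-SVP plus 10.0 kcal/mol; the margin is 1.5 kcal/mol, as far as that span reaches from the median; the margin is on the shift between the two levels alone, not on how accurate either level is. For this step the rule yields -45.8 kcal/mol plus 10.0 kcal/mol, that is -35.8 kcal/mol, against -34.0 kcal/mol at B3LYP-D3(BJ)/def2-TZVP; 1.8 kcal/mol apart, outside the margin. This step's reaction energy is better taken from ωB97M-V/def2-TZVP, which on the same geometries gives -45.8 kcal/mol.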